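`C/[CH:1]=[CH:2]/[CH:6]=[CH2:3].O=C1C=C(Cl)C(=O)[CH:4]=[CH:8]1>>C[C@@H:1]1[CH:2]=[CH:6][CH2:3][C@@H:8]2C(=O)C=C(Cl)C(=O)[C@H:4]12`

`F/[CH:1]=[CH:2]/[CH:6]=[CH2:3].O=C1C=C(Cl)C(=O)[CH:4]=[CH:8]1>>O=C1C=C(Cl)C(=O)[C@@H:4]2[C@H:1](F)[CH:2]=[CH:6][CH2:3][C@H:8]12`

The two reactions drawn here belong to one class: read from left to right, each is a Diels-Alder reaction.

One change separates the two structures: the group on C1 of the diene is a methyl group in the methyl member and a fluorine atom in the fluoro member. Everything else in the drawings is the same. The diene chain runs C1, C2, C6, C3, with double bonds at C2-C1 and C3-C6, and C3 is a bare methylene end. The methyl member starts from pentadiene, the fluoro member from fluorobutadiene. Both take the same partner, chlorobenzoquinone: a six-membered ring with two carbonyl groups, a chlorine on one ring double bond, and the other ring double bond, C8-C4, carrying hydrogens alone. Two bonds form, C3-C8 and C1-C4, and no bond breaks outright. C2-C1, C3-C6 and C8-C4 each drop to a single bond; C6-C2 rises to a double bond. The changed group sits directly on C1, an atom of the new bond C1-C4. Each product has two fused six-membered rings sharing C8-C4: the new ring carries its double bond at C6-C2 and the methyl or fluoro group on C1, next to C4, and the old ring keeps both carbonyl groups and the chlorine.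

The two barriers have one kind of zero: the separated molecules; two barriers that lie 1.0 kcal/mol or less apart count as too close to call; the energies in both media rest on the geometries optimised in the gas phase; the kind of energy and the level stay the same throughout: electronic energy, at B3LYP-D3(BJ)/def2-SVP.

In the gas phase one finds a barrier of 3.1 kcal/mol for the methyl member and of 6.3 kcal/mol for the fluoro member: the methyl member has the lower one, by 3.2 kcal/mol.

The barriers in a conductor-like polarizable continuum model of toluene are 2.3 kcal/mol for the methyl member and 5.1 kcal/mol for the fluoro member, a gap of 2.8 kcal/mol with the methyl member as the lower.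

Going from the gas phase to the conductor-like model of toluene, the barrier of the methyl member moves by -0.8 kcal/mol, that of the fluoro member by -1.2 kcal/mol; taken as the fluoro member's barrier less the methyl member's, the gap is +3.2 kcal/mol in the gas phase and +2.8 kcal/mol in the conductor-like model of toluene, a move of 0.4 kcal/mol.

With 3,493 pairs of 3,736 reactions of this class counted, the median size of a barrier's move is 0.4 kcal/mol, that of a gap's move 0.2 kcal/mol; 0.5 kcal/mol or less holds for eight of ten gaps; the order that is called in the gas phase, in 2,041 pairs, stands in the conductor-like model of toluene in 1,891, is turned round in none and is too close to call in 150; this pair is among those counted.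

When a further pair of the class is taken up, carry the gap over from the gas phase to the conductor-like model of toluene unchanged and allow 0.5 kcal/mol, which covers eight cases of ten; a single barrier is another matter: its median move, 0.4 kcal/mol, is at least twice the gap's, 0.2 kcal/mol; how true the continuum model is lies outside these numbers.

Worked on this pair: a move of 0.4 kcal/mol, within the 0.5 kcal/mol that eight of ten keep; the order of the two holds, with the methyl member the lower in the gas phase as in the conductor-like model of toluene.

How often such an estimate holds was counted on some computed cases of the class; for further cases it may hold less often.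

Outside that comparison, on the same geometries, the more reliable ωB97M-V/def2-TZVP gives gas-phase barriers of 10.7 kcal/mol for the methyl member and 13.3 kcal/mol for the fluoro member.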